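A: Look at the hydroxy member as drawn, `N[CH2:3][C:4](=O)[C:5](O)=[CH2:2]`. C3 carries the amino group and is bonded to the carbonyl carbon C4. C4 is bonded to C5, and C5 carries the hydroxy group and a double bond to the methylene end C2. The methyl member, `C[C:5]([C:4](=O)[CH2:3]N)=[CH2:2]`, has a methyl group on C5 in that place, and everything else is the same.

B: What happens to these atoms?

A: For the hydroxy member the step is `N[CH2:3][C:4](=O)[C:5](O)=[CH2:2]>>N[CH2:3][CH2:2][C:5](O)=[C:4]=O`, and for the methyl member it is `C[C:5]([C:4](=O)[CH2:3]N)=[CH2:2]>>C[C:5](=[C:4]=O)[CH2:2][CH2:3]N`. C3-C2 forms and C3-C4 breaks, so C3 moves from one end of the chain to the other. C4-C5 rises to a double bond and C5-C2 drops to a single bond. The reacting atoms form a ring of four atoms at the transition state.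

B: Then the changed group stands on C5, bonded to both atoms between which C3 moves. What would one expect from that?

A: The forecaster mistakenly reasoned that the hydroxy oxygen would donate through C5 and C2 into the carbonyl of the reactant, though the two groups are cross-conjugated and the donation ends at C2. It expected that supposed stabilisation to weaken on the way to the transition state. It thought a donor on the central atom of the chain would give the transition state no help. The forecaster judged the methyl group roughly neutral, with an effect about equal at both ends of the climb. It expected the methyl member to have the lower barrier; it also guessed the size of the gap. Unless something else is named, an energy here is an electronic energy at ωB97M-V/def2-TZVP on geometries from B3LYP-D3(BJ)/def2-SVP in the gas phase, and a barrier is counted from the minimum at the reactant end of the path. The blind forecast that the methyl member would have the lower barrier holds: the barrier in electronic energy above the minimum at the reactant end of the path at ωB97M-V/def2-TZVP//B3LYP-D3(BJ)/def2-SVP in the gas phase for the methyl member, 89.4 kcal/mol, is lower than that for the hydroxy member, 95.4 kcal/mol. On the size of the separation, the blind forecast of 3.0 kcal/mol for the gap by which the methyl member would lie below the other, both barriers taken in electronic energy above the minimum at the reactant end of the path at ωB97M-V/def2-TZVP//B3LYP-D3(BJ)/def2-SVP in the gas phase, came out 3.0 kcal/mol too small.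

B: Stated from one member to the other, how do the two barriers stand?

A: The barrier in electronic energy above the minimum at the reactant end of the path at ωB97M-V/def2-TZVP//B3LYP-D3(BJ)/def2-SVP in the gas phase of the hydroxy member lies 6.0 kcal/mol above that of the methyl member.

B: What do the two transition states look like at the forming and breaking bonds?

A: Bond orders are Wiberg bond orders in the IAO basis and charges are IAO charges, at B3LYP-D3(BJ)/def2-SVP. Take the hydroxy member and then the methyl member: at the transition state of the hydroxy member, C3-C4 is further along than C3-C2, and C3-C4 is further along than C3-C2 at the transition state of the methyl member. Setting them side by side, the two members are about the same in the share of its change in bond order that C3-C2 has made and the share of its change in bond order that C3-C4 has made, all at the transition state. Along the path, the transition state is central in both members.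

B: Where does each path end?

A: The reaction energy in electronic energy between the minima at the two ends of the path at ωB97M-V/def2-TZVP//B3LYP-D3(BJ)/def2-SVP in the gas phase for the hydroxy member, 24.1 kcal/mol, is higher than that for the methyl member, 7.1 kcal/mol.

B: And the charges on the reacting atoms?

A: C4 and C2 are the two neighbours of C5, and C3 is the atom in transit. At the carbonyl carbon, the charge on C4 at the transition state of the hydroxy member, 0.24 e, is more negative than that at the transition state of the methyl member, 0.32 e. At the migrating carbon, the charge on C3 at the transition state of the hydroxy member, -0.19 e, is more positive than that at the transition state of the methyl member, -0.22 e. At the methylene end, the charge on C2 at the transition state of the hydroxy member, -0.29 e, is more negative than that at the transition state of the methyl member, -0.25 e.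

B: Does the charge on C4 at the transition state go along with the barrier in this pair?

A: In this pair the lower barrier in electronic energy above the minimum at the reactant end of the path at ωB97M-V/def2-TZVP//B3LYP-D3(BJ)/def2-SVP in the gas phase goes with the more positive charge on C4 at the transition state.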